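The question is how high the barrier for loss of carbon monoxide from `[O:1]=[C:2]1[O:3][C:6](c2ccccc2)=[C:5](C2OCCO2)[C:8]1=[O:7]` stands, and how far that number differs from one level of theory to the next.

The reactant is a five-membered ring of O3, C2, C8, C5 and C6. C6 carries a phenyl group and is bonded to the ring oxygen O3. Its neighbour C5 carries the dioxolane ring, attached through the carbon between that ring's two oxygens. C8 carries the carbonyl oxygen O7, and C2 carries the carbonyl oxygen O1. C2 and C8 are bonded to each other, so two carbonyl groups are adjacent, and C2 closes the ring at O3.

The whole step, with its labels, is `c1ccc([C:6]2=[C:5](C3OCCO3)[C:8](=[O:7])[C:2](=[O:1])[O:3]2)cc1>>[O+:1]#[C-:2].c1ccc([C:6](=[O:3])[C:5](C2OCCO2)=[C:8]=[O:7])cc1`. Two bonds break, O3-C2 and C2-C8, and these release C2 with O1 as `[C-]#[O+]`, while O1-C2 rises to a triple bond. In the remaining chain, O3-C6 rises to a double bond, C8-C5 rises to a double bond and C5-C6 drops to a single bond. The product is `[O:7]=[C:8]=[C:5]([C:6](=[O:3])c1ccccc1)C1OCCO1`: C6 is now a carbonyl carbon bearing the phenyl group, and C5 carries the dioxolane ring and is doubly bonded to C8, which keeps O7.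

The saddle point of this step and the minima on both sides were optimised at B3LYP-D3(BJ)/def2-SVP, and each further level is a single point on those geometries. The further levels are B3LYP-D3(BJ)/6-31G(d), M06-2X/def2-TZVP and PBE0-D3(BJ)/def2-TZVP. What does each of them do to the barrier? How high is the barrier at each? What energy separates the two sides of the step?

Unless something else is named, an energy here is an electronic energy at B3LYP-D3(BJ)/def2-SVP in the gas phase, and a barrier is counted from the reactant at its lowest located minimum. Taking the levels in the order named, going from B3LYP-D3(BJ)/def2-SVP to B3LYP-D3(BJ)/6-31G(d)//B3LYP-D3(BJ)/def2-SVP, in electronic energy in the gas phase, lowers the barrier, counted from the reactant at its lowest located minimum, by 1.5 kcal/mol. The next level brings another functional and another basis set, and going from B3LYP-D3(BJ)/def2-SVP to M06-2X/def2-TZVP//B3LYP-D3(BJ)/def2-SVP, in electronic energy in the gas phase, moves the barrier, counted from the reactant at its lowest located minimum, by 0.0 kcal/mol, which counts as about the same. For the third level, going from B3LYP-D3(BJ)/def2-SVP to PBE0-D3(BJ)/def2-TZVP//B3LYP-D3(BJ)/def2-SVP, in electronic energy in the gas phase, raises the barrier, counted from the reactant at its lowest located minimum, by 3.7 kcal/mol.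

Now the barriers themselves, in the same order. On the geometries optimised at B3LYP-D3(BJ)/def2-SVP, the saddle point's and those of the minima on both sides, the barrier in electronic energy above the reactant at its lowest located minimum in the gas phase comes to 32.4 kcal/mol at B3LYP-D3(BJ)/def2-SVP, 30.9 kcal/mol at B3LYP-D3(BJ)/6-31G(d), 32.5 kcal/mol at M06-2X/def2-TZVP and 36.1 kcal/mol at PBE0-D3(BJ)/def2-TZVP.

The remaining quantity is the energy between the two sides, with `[C-]#[O+]` and `O=C=C(C(=O)c1ccccc1)C1OCCO1` as separate molecules on the product side. The step has a reaction energy in electronic energy between the separate, relaxed molecules of the two sides at B3LYP-D3(BJ)/def2-SVP in the gas phase that comes to 23.4 kcal/mol. Next stands a reaction energy in electronic energy between the separate, relaxed molecules of the two sides at B3LYP-D3(BJ)/6-31G(d)//B3LYP-D3(BJ)/def2-SVP in the gas phase that comes to 23.0 kcal/mol. Then comes a reaction energy in electronic energy between the separate, relaxed molecules of the two sides at M06-2X/def2-TZVP//B3LYP-D3(BJ)/def2-SVP in the gas phase that comes to 15.9 kcal/mol. The list closes with a reaction energy in electronic energy between the separate, relaxed molecules of the two sides at PBE0-D3(BJ)/def2-TZVP//B3LYP-D3(BJ)/def2-SVP in the gas phase that comes to 25.0 kcal/mol.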